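In the diene `[CH2:4]=[CH:1][C:8](=[CH2:2])OC(C)=O` an acetoxy group sits on C8, an inner carbon of the four-carbon chain that runs from C4 through C1 and C8 to C2, and both ends of that chain, C4 and C2, are methylene carbons. In the alkene `[CH2:9]=[CH:6]C(N)=O` a primary amide group sits on C6, while C9 is a methylene end. As drawn, C4-C6 forms and C2-C9 forms, C1-C8 rises to a double bond, and C4-C1, C8-C2 and C6-C9 each drop to a single bond. The product `CC(=O)OC1=CC[C@H](C(N)=O)CC1` is a cyclohexene in which the carbon that bears the ester oxygen and the carbon that bears the amide lie across the ring from each other. At the transition state the reacting atoms form a ring of six atoms, in the exo shape, with the amide carbonyl group s-cis to the C6-C9 double bond.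

The forecaster reasoned that the ester oxygen on C8 feeds electron density into the diene, and that the amide draws it out of the alkene. It reasoned that two partners matched in this way should meet a barrier of no great height. The forecaster argued that two pi bonds would be traded for two sigma bonds, so the step should release a large amount of energy.

A convention comes before any energy: unless something else is named, an energy here is an electronic energy at ωB97M-V/def2-TZVP on geometries from B3LYP-D3(BJ)/def2-SVP in the gas phase, and a barrier is counted from the separated molecules. For the climb to the saddle point the calculation finds a barrier of 14.4 kcal/mol in electronic energy above the separated molecules at ωB97M-V/def2-TZVP//B3LYP-D3(BJ)/def2-SVP in the gas phase. On this height, the blind forecast of 17.0 kcal/mol for the barrier in electronic energy above the separated molecules at ωB97M-V/def2-TZVP//B3LYP-D3(BJ)/def2-SVP in the gas phase was 2.6 kcal/mol too high. The ring closure comes with a -51.9 kcal/mol reaction energy in electronic energy between the separate, relaxed molecules of the two sides at ωB97M-V/def2-TZVP//B3LYP-D3(BJ)/def2-SVP in the gas phase. The blind forecast of -40.0 kcal/mol for the reaction energy in electronic energy between the separate, relaxed molecules of the two sides at ωB97M-V/def2-TZVP//B3LYP-D3(BJ)/def2-SVP in the gas phase was 11.9 kcal/mol too high.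

The same saddle point can be quoted in other kinds of energy. As the opening correction, going from electronic energy to electronic energy with zero-point energy at B3LYP-D3(BJ)/def2-SVP in the gas phase raises the barrier, counted from the separated molecules, by 1.8 kcal/mol. Next, going from electronic energy to enthalpy at B3LYP-D3(BJ)/def2-SVP in the gas phase moves the barrier, counted from the separated molecules, by 0.9 kcal/mol, which counts as about the same. With the entropy term included, the computed value is a barrier of 29.9 kcal/mol in free energy (harmonic, 1 atm) above the separated molecules at ωB97M-V/def2-TZVP//B3LYP-D3(BJ)/def2-SVP in the gas phase. In the treatment of low modes after Grimme, the entropy of each vibration lies between that of a harmonic oscillator and that of a free rotor, closer to the rotor the softer the vibration is, while zero-point energy and enthalpy stay harmonic. This treatment leads to a barrier of 30.4 kcal/mol in free energy (low modes after Grimme, 1 atm) above the separated molecules at ωB97M-V/def2-TZVP//B3LYP-D3(BJ)/def2-SVP in the gas phase. A change of the standard state yields a barrier of 28.5 kcal/mol in free energy (low modes after Grimme, 1 M) above the separated molecules at ωB97M-V/def2-TZVP//B3LYP-D3(BJ)/def2-SVP in the gas phase.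

The remaining choice is the starting point of the count. The two partners can form a complex, and counting from it leaves a barrier of 18.6 kcal/mol in electronic energy above the complex of the two partners at ωB97M-V/def2-TZVP//B3LYP-D3(BJ)/def2-SVP in the gas phase. In free energy the optimised complex is the zero of a barrier of 21.6 kcal/mol in free energy (low modes after Grimme, 1 atm) above the complex of the two partners at ωB97M-V/def2-TZVP//B3LYP-D3(BJ)/def2-SVP in the gas phase. At the level of the geometries, counted from the complex of the two partners the barrier in electronic energy at B3LYP-D3(BJ)/def2-SVP in the gas phase is 4.8 kcal/mol higher than counted from the separated molecules. The depth of the complex is no sharp number here: in a double-zeta basis close partners borrow each other's basis functions, and that lowers both the complex and the transition state by a few kcal/mol against the separated molecules.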